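`[CH:8]#[N+:9][CH2-:7].CC(C)(C)[C:4]#[CH:1]>>CC(C)(C)[C:4]1=[CH:1][CH:8]=[N:9][CH2:7]1`

`[CH:8]#[N+:9][CH2-:7].O=[N+]([O-])c1ccc([C:4]#[CH:1])cc1>>O=[N+]([O-])c1ccc([C:4]2=[CH:1][CH:8]=[N:9][CH2:7]2)cc1`

The two reactions drawn here belong to one class: read from left to right, each is a 1,3-dipolar cycloaddition of a nitrile ylide to an alkyne.

The single change between the two structures is the group on C4: a tert-butyl group in the tert-butyl member, a 4-nitrophenyl group in the 4-nitrophenyl member. The rest of the reacting framework is the same in both. The nitrile ylide is a chain of three heavy atoms: C8 carries one hydrogen and is triply bonded to N9, which bears the formal positive charge, and C7 is a methylene end bearing the formal negative charge. The alkyne is terminal, with one hydrogen on C1 and the varied group on C4. Two bonds form in each reaction, C8-C1 and C7-C4, and none breaks. C1-C4 drops from a triple to a double bond, and the carbon-nitrogen triple bond of the ylide becomes a double bond. The varied group therefore stands directly on an atom that gains a bond, and C1, next to that atom, gains the other end of the new pair. In the 4-nitrophenyl member the nitro group lies further off, para to the ring carbon attached to C4. Each product is a neutral five-membered ring containing one nitrogen atom. Its double bonds join C1 to C4 and C8 to N9, and C7 remains a methylene group in the ring, with the varied group still on C4.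

A barrier means, for both members, the height above the separated molecules; every barrier below is computed at B3LYP-D3(BJ)/def2-SVP in the gas phase; which barrier is the lower is said only for gaps over 1.0 kcal/mol; both kinds of energy rest on the geometries computed at B3LYP-D3(BJ)/def2-SVP, and the harmonic frequencies are computed there too; the free energies are for 298.15 K, each molecule taken as an ideal gas at 1 atm; two freely moving molecules have become one body at the saddle point, which trades translation and rotation for vibration, and the free energy counts this trade where the electronic energy does not.

The tert-butyl member's barrier stands at 8.9 kcal/mol and the 4-nitrophenyl member's at 3.3 kcal/mol in electronic energy; the gap is 5.6 kcal/mol, and the lower barrier is the 4-nitrophenyl member's.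

For the tert-butyl member the barrier in free energy is 20.2 kcal/mol, for the 4-nitrophenyl member it is 14.8 kcal/mol, a gap of 5.4 kcal/mol with the 4-nitrophenyl member as the lower.

With the change of the kind of energy the tert-butyl member's barrier moves by +11.3 kcal/mol and the 4-nitrophenyl member's by +11.5 kcal/mol: the gap (the 4-nitrophenyl member's barrier less the tert-butyl member's) goes from -5.6 kcal/mol to -5.4 kcal/mol and so moves by 0.2 kcal/mol.

Taking the counted pairs of the class together, 164 pairs of 191 reactions, by size, the median move is 12.4 kcal/mol for a barrier and 0.5 kcal/mol for a gap, and eight gaps of ten move by 1.1 kcal/mol or less; where the gap is called in electronic energy, in 113 pairs, the order holds in free energy in 100, turns in 1 and is too close to call in 12; this pair is among those counted.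

Should a further pair of this class come up, the gap in free energy is usually found within 1.1 kcal/mol of the gap in electronic energy; a barrier by itself moves by 12.4 kcal/mol in the median, at least twice as far as a gap (0.5 kcal/mol); how true the harmonic treatment is lies outside these numbers.

Worked on this pair: a move of 0.2 kcal/mol, within the allowance of 1.1 kcal/mol; the pair's order holds: the 4-nitrophenyl member has the lower barrier in electronic energy and in free energy.

How often such an estimate holds was counted on some computed cases of the class; for further cases it may hold less often.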